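`CO/[CH:7]=[CH:4]\[CH:5]=[CH2:3].O=C[CH:6]=[CH2:8]>>CO[C@@H:7]1[CH:4]=[CH:5][CH2:3][CH2:8][C@H:6]1C=O`

`N#C/[CH:7]=[CH:4]\[CH:5]=[CH2:3].O=C[CH:6]=[CH2:8]>>N#C[C@H:7]1[CH:4]=[CH:5][CH2:3][CH2:8][C@@H:6]1C=O`

Read from left to right, both reactions drawn here are of one class: each is a Diels-Alder reaction.

The methoxy member and the cyano member share one dienophile, a three-carbon aldehyde in which C6 carries the formyl group and is double-bonded to the methylene end C8. They also share the carbon chain of the diene, which runs C3, C5, C4, C7 and is drawn with double bonds between C3 and C5 and between C4 and C7. In both reactions two new bonds form: C3-C8 forms between the two methylene ends, and C7-C6 forms between the opposite diene terminus and the formyl-bearing carbon. No bond breaks outright. C3-C5, C4-C7 and C8-C6 each drop to a single bond, and C5-C4 rises to a double bond. The one group that is changed stands on C7: a methoxy group, attached through its oxygen, in the methoxy member, and a cyano group, attached through its carbon, in the cyano member. C7 is an atom of a new bond, so the changed group sits on an atom that gains a bond. Each product is a six-membered carbon ring of C7, C4, C5, C3, C8 and C6, with C5-C4 as its ring double bond. The formyl group stands on C6, and the methoxy or cyano group stands on the neighbouring ring atom C7.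

Every barrier below is an electronic energy at B3LYP-D3(BJ)/def2-SVP; the geometries come from the gas phase for both media; two barriers that lie 1.0 kcal/mol or less apart count as too close to call; both members' barriers are counted from the separated molecules. The methoxy member comes to a barrier of 10.3 kcal/mol in the gas phase, the cyano member to one of 11.0 kcal/mol: the two lie 0.7 kcal/mol apart, too close to call. The barriers in a conductor-like polarizable continuum model of toluene are 10.2 kcal/mol for the methoxy member and 11.7 kcal/mol for the cyano member: the methoxy member has the lower barrier, by 1.5 kcal/mol. Between the gas phase and the conductor-like model of toluene the two barriers move by -0.1 kcal/mol (the methoxy member) and +0.7 kcal/mol (the cyano member); with its sign, as the cyano member's barrier less the methoxy member's, the gap reads +0.7 kcal/mol and then +1.5 kcal/mol: a move of 0.8 kcal/mol. Across 3,493 counted pairs of 3,736 reactions in this class, a single barrier moves by a median of 0.4 kcal/mol, the gap of a pair by a median of 0.2 kcal/mol, signs left aside; eight of ten gaps stay within 0.5 kcal/mol; the order that is called in the gas phase, in 2,041 pairs, stands in the conductor-like model of toluene in 1,891, is turned round in none and is too close to call in 150; this pair is one of those counted. As for a further pair of this class, the estimate of the gap in the conductor-like model of toluene is the gap in the gas phase, to within 0.5 kcal/mol in eight cases of ten; against a gap's 0.2 kcal/mol, a barrier's own median move is 0.4 kcal/mol: twice as much or more; none of these numbers says how accurate the continuum model is. This pair's gap moves by 0.8 kcal/mol, beyond the allowance of 0.5 kcal/mol; and an order that cannot be called in the gas phase is called in the conductor-like model of toluene: the lower barrier is the methoxy member's.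

How often such an estimate holds was counted on some computed cases of the class; for further cases it may hold less often.

Outside that comparison, on the same geometries, the more reliable ωB97M-V/def2-TZVP gives gas-phase barriers of 18.2 kcal/mol for the methoxy member and 18.6 kcal/mol for the cyano member.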